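Question: how far along its path does the saddle point of this step lie, how does that go with the reaction energy, and does this step go with its class?

The reaction as drawn is `O=[C:3]=[CH2:2].CC(C)(C(F)(F)F)[C:9]#[CH:1]>>CC(C)(C(F)(F)F)[C:9]1=[CH:1][CH2:2][C:3]1=O`, and the groups on the reacting atoms can be read straight from it. The ketene `O=[C:3]=[CH2:2]` offers two reacting carbons: C3, its central carbon, bears the oxygen by a double bond and carries no hydrogen, and C2, its methylene end, bears two hydrogens. The alkyne `CC(C)(C(F)(F)F)[C:9]#[CH:1]` also offers two: C1, its terminal carbon, bears one hydrogen, and C9, its inner carbon, bears a quaternary carbon. That quaternary carbon stands next to the reacting atom C9 and carries two methyl groups and one trifluoromethyl group. C1 has no group beyond its hydrogen, and C2 has none beyond its two hydrogens. The product is `CC(C)(C(F)(F)F)[C:9]1=[CH:1][CH2:2][C:3]1=O`.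

The step drawn here, read from left to right, is a [2+2] cycloaddition of a ketene with an alkyne to a cyclobutenone.

Two bonds form, and each joins a carbon of the ketene to a carbon of the alkyne. C2-C1 is a new bond between the methylene end and the terminal alkyne carbon. C3-C9 is a new bond between the central ketene carbon and the inner alkyne carbon, the one with the quaternary carbon on it. No bond breaks as drawn. C2-C3 drops to a single bond: it is double in the ketene and single in the product. C9-C1 is triple in the alkyne and double in the product. The carbon-oxygen double bond is drawn alike on both sides, no hydrogen moves, and the product holds every atom of the two reactants.

The product contains a ring of four carbons. Going round it, C9 is joined by a double bond to C1, C1 by a single bond to C2, C2 by a single bond to C3, and C3 by a single bond back to C9. C3 keeps its oxygen, C2 keeps its two hydrogens, and C1 keeps its one hydrogen. C9 keeps the quaternary carbon, whose two methyl groups and trifluoromethyl group stay in place.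

A bond's progress is the share made of its change in Wiberg bond order from end to end of the path; the energies, electronic, in the gas phase, at B3LYP-D3(BJ)/def2-SVP, count from the complex of the two partners. This step's barrier is 27.4 kcal/mol and its reaction energy -39.4 kcal/mol. The saddle point in numbers: C2-C1 2.54 Å (bond order 0.28) and C3-C9 1.69 Å (bond order 0.63). 45%: so far, on the mean, the two forming bonds have come at the saddle point; over 39 steps of the class, computed alike, the median is 42%, and the middle eight tenths run from 29% to 46%: this step lies at the upper edge of that span, within a point of its end. Halved at the median of their reaction energies, -40.0 kcal/mol, these steps show a median of 36% at the saddle points of the more downhill half and of 45% in the other half: in this class the bonds have come less far at the saddle points of the more downhill steps; this step is of the less downhill half. Three classes, computed alike and ordered by their median reaction energies, each with that median and, behind it, the median of how far the bonds have come at its saddle points: this step's own class, 39 steps: -40.0 kcal/mol, 42%; 44 steps of the kind an uncatalysed four-centre hydrosilylation of an imine: -28.9 kcal/mol, 46%; 51 steps of the kind a ring opening of an aziridine to an azomethine ylide: -1.2 kcal/mol, 58%. Over the steps of this step's class the bond in C2-C1's place is the further along at the saddle point in 0 of every 100, the one in C3-C9's place in 97; in 3 the two are level or no call can be made; in this step C3-C9 is the further along. A next step of this step's class has 13 points to allow for around the class's median: eight of ten or more of its steps keep within that; less far the more downhill that next step is. At the more reliable ωB97M-V/def2-TZVP the median reaction energy for the ring opening of an aziridine to an azomethine ylide would be about +7 kcal/mol in place of -1.2 kcal/mol, so over half of the steps counted for it are uphill, not downhill.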